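`C[C:9](=[CH2:8])[CH-:5][N+:7](c1cccc(C#N)c1)=[CH2:1]>>C[C:9]1=[CH:5][N:7](c2cccc(C#N)c2)[CH2:1][CH2:8]1`

`C[C:9](=[CH2:8])[CH-:5][N+:7](c1ccc(C#N)cc1)=[CH2:1]>>C[C:9]1=[CH:5][N:7](c2ccc(C#N)cc2)[CH2:1][CH2:8]1`

Taken from left to right as drawn, the one reaction is a 1,5-electrocyclisation of a C-vinyl azomethine ylide and so is the other.

One change separates the two drawings: the aryl group on N7 carries its cyano group meta to N7 in the 3-cyanophenyl member and para to N7 in the 4-cyanophenyl member. The account of the bonds is the same for both members. Left-hand side: an open chain, with C1 a methylene end double-bonded to N7, N7 formally positive, C5 formally negative and bonded to N7 and C9, and C9 carrying a methyl group and a double bond to C8, the other methylene end. Right-hand side: a neutral five-membered ring, running N7, C1, C8, C9, C5 and back to N7. New on the right is the C1-C8 bond, which closes the ring. C5-C9 rises to a double bond. N7-C1 drops to a single bond, and C9-C8 drops to a single bond. Both formal charges are gone. Now the changed group: on both sides, the aryl ring is attached directly to N7, one of the atoms whose bonds change. The cyano group stands away from those atoms on that ring: two ring bonds from the attachment carbon in the 3-cyanophenyl member, three in the 4-cyanophenyl member.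

For both members the reaction energy is taken between the reactant and the product, each at its lowest located minimum, right-hand side less left-hand side; what is compared throughout is the electronic reaction energy at B3LYP-D3(BJ)/def2-SVP; which member has the lower, that is the more negative, reaction energy is said only for differences above 1.0 kcal/mol; the structures of reactants and products were optimised once, in the gas phase, and both media use them. The 3-cyanophenyl member has a reaction energy of -48.0 kcal/mol in the gas phase, the 4-cyanophenyl member one of -49.7 kcal/mol: the 4-cyanophenyl member is lower in reaction energy by 1.7 kcal/mol. Taken in a conductor-like polarizable continuum model of acetonitrile, the reaction energy is -47.7 kcal/mol in the 3-cyanophenyl member's case and -50.7 kcal/mol in the 4-cyanophenyl member's: a difference of 3.0 kcal/mol, and the 4-cyanophenyl member lies lower. On paper, the 4-cyanophenyl member's reaction forwards and the 3-cyanophenyl member's backwards add up to an exchange, whose energy is the 4-cyanophenyl member's reaction energy less the 3-cyanophenyl member's. As the medium changes, the 3-cyanophenyl member's reaction energy shifts by +0.3 kcal/mol, the 4-cyanophenyl member's by -1.0 kcal/mol; that takes the difference from -1.7 kcal/mol to -3.0 kcal/mol: a change of 1.3 kcal/mol. From 78 reactions of this class 122 pairs were formed and counted: 0.7 kcal/mol is the median size of a difference's change, 1.8 kcal/mol that of a reaction energy's shift; in eight pairs out of ten the change is 1.5 kcal/mol or less; ranking is possible in the gas phase for 107 pairs: in the conductor-like model of acetonitrile the ranking comes out the same in 93, opposite in 1, too close to call in 13; this pair was itself counted. On a further pair from this class, the difference in the conductor-like model of acetonitrile can be put equal to the one in the gas phase, a rule that is off by 1.5 kcal/mol or less eight times out of ten; in 93 of the 107 ranked pairs the lower member stays the same; the 0.7 kcal/mol of a difference compares with 1.8 kcal/mol for a reaction energy on its own: at least double; the counts compare one setting with the other and give no verdict on the continuum model. This pair's own difference changes by 1.3 kcal/mol between the two settings, within the rule's 1.5 kcal/mol; and the 4-cyanophenyl member keeps the lower reaction energy from the gas phase to the conductor-like model of acetonitrile.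

How often such an estimate holds was counted on some computed cases of the class; for further cases it may hold less often.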